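`[H]/[N:9]=[CH:2]/[C:5](O)=C(\N)O`

Look at the bonds before anything else. C5-N9 forms, and that is the only new bond in this step; nothing is marked as breaking. The starting molecule is `[H]/[N:9]=[CH:2]/[C:5](O)=C(\N)O`. Where do the three labelled atoms stand in it? N9 is doubly bonded to C2, and C2 is singly bonded to C5, the carbon that carries a hydroxyl group. So N9 and C5 are both neighbours of C2, and joining them closes a small ring. The product is `[H]/[O+]=C(/N)[C@:5]1(O)[NH:9][CH-:2]1`. As drawn, it bears a negative formal charge on C2 and a positive one on the oxygen of the side chain, while the starting molecule is drawn with no formal charges at all. What does the saddle point look like? The reacting atoms there form a ring of three atoms: C5, N9 and C2.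

Now you can put the questions. How high is the climb to that saddle point? How far does the answer depend on the level that is asked? A convention comes before any energy: what follows is electronic energy at B3LYP-D3(BJ)/def2-SVP in the gas phase wherever nothing else is named, with each barrier counted from the minimum at the reactant end of the path.

The geometries of the saddle point and of the minima on both sides were found at the level just named, and there the calculation gives an 83.7 kcal/mol barrier in electronic energy above the minimum at the reactant end of the path at B3LYP-D3(BJ)/def2-SVP in the gas phase. What of the far end of the path? For the ring-closed product you get a 75.8 kcal/mol reaction energy in electronic energy between the minima at the two ends of the path at B3LYP-D3(BJ)/def2-SVP in the gas phase.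

Two levels remain, and each is a single point on those geometries. The next level in line yields an 82.5 kcal/mol barrier in electronic energy above the minimum at the reactant end of the path at M06-2X/def2-TZVP//B3LYP-D3(BJ)/def2-SVP in the gas phase. Against the geometry's own level, going from B3LYP-D3(BJ)/def2-SVP to M06-2X/def2-TZVP//B3LYP-D3(BJ)/def2-SVP, in electronic energy in the gas phase, lowers the barrier, counted from the minimum at the reactant end of the path, by 1.2 kcal/mol. Its value for the product end is a 71.8 kcal/mol reaction energy in electronic energy between the minima at the two ends of the path at M06-2X/def2-TZVP//B3LYP-D3(BJ)/def2-SVP in the gas phase.

And the remaining level? Here the saddle point stands at an 83.5 kcal/mol barrier in electronic energy above the minimum at the reactant end of the path at ωB97M-V/def2-TZVP//B3LYP-D3(BJ)/def2-SVP in the gas phase. The product end comes out as a 73.5 kcal/mol reaction energy in electronic energy between the minima at the two ends of the path at ωB97M-V/def2-TZVP//B3LYP-D3(BJ)/def2-SVP in the gas phase. As for the shift, going from B3LYP-D3(BJ)/def2-SVP to ωB97M-V/def2-TZVP//B3LYP-D3(BJ)/def2-SVP, in electronic energy in the gas phase, moves the barrier, counted from the minimum at the reactant end of the path, by 0.2 kcal/mol, which counts as about the same.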